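Which bonds change in `[H]/N=[CH:9]\[N:1](O)/[C:8](N)=[N:6]/[H]>>[H]/N=[CH:9]\[NH:6]/[C:8](N)=[N:1]/O`, and how far is the barrier of such a step corrected between its two kinds of energy?

Take the ring of atoms in which the bonds change: at the saddle point the reacting atoms N1, C8, N6 and C9 form a ring of four atoms. The steps classed with this one are steps that start from one molecule, taken from a public data set and computed anew; they share one pattern of bonds with it: a carbon-nitrogen bond forms, a carbon-nitrogen bond breaks, a carbon-nitrogen single bond becomes a double bond and a carbon-nitrogen double bond becomes a single bond. Of a structure only the changing bonds, and which of them have an atom in common, decide on membership; 9 non-hydrogen atoms is the largest member's size.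

Now look at the reactant atom by atom. It is an open chain with N1 at its centre. N1 carries three single bonds: one to a hydroxyl group, one to C9 and one to C8. C9 bears one hydrogen and a double bond to a terminal nitrogen, which has a hydrogen of its own. C8 bears an amino group and a double bond to N6, and N6 bears one hydrogen. C9 is the atom that changes partner: the N1-C9 bond breaks and the C9-N6 bond forms. At C8, the N1-C8 bond rises to a double bond and the C8-N6 bond drops to a single bond. In the product, `[H]/N=[CH:9]\[NH:6]/[C:8](N)=[N:1]/O`, N6 bears its hydrogen and stands between C9 and C8 with a single bond to each, and N1 is a terminal nitrogen with a double bond to C8 and the hydroxyl group on it.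

Measured from the minimum at the reactant end of the path, the two barriers share one level, B3LYP-D3(BJ)/def2-SVP, which also gave geometries and harmonic frequencies; the gas counts as ideal, 1 atm, 298.15 K; in this class one molecule passes through the saddle point. The Gibbs free energy of activation is the electronic barrier plus the changes in zero-point energy and thermal enthalpy, plus the entropy term, which is minus the temperature times the change in entropy. This step's barrier goes from 44.8 kcal/mol in electronic energy to 43.3 kcal/mol in free energy: by -1.5 kcal/mol. The class is counted over 76 steps: their median correction is -1.8 kcal/mol, and four in five of them fall between -3.2 kcal/mol and -0.7 kcal/mol; the step told here lies inside that range. An estimate for a further step of the class: its electronic barrier with 1.8 kcal/mol taken off, give or take 1.4 kcal/mol; at least four counted steps in five bear that out. Tried on this step: 44.8 kcal/mol with 1.8 kcal/mol taken off comes to 43.0 kcal/mol; the calculation gives 43.3 kcal/mol: 0.3 kcal/mol off, inside the margin.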